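How high is the barrier to turning the amide bond in these two molecules, and how far apart do the two barriers sit? Start from the drawings. The first, compound P, is `c1c(ccc(c1)OC(F)(F)F)NC(N1CC2(OCC1)C[CH2:2][N:4]([C:6](=[O:1])[CH2:3]c1ccccn1)[CH2:5]C2)=O`, and the second, compound Q, is `[CH2:11]1CCn2nc(C(Nc3ccccc3)=O)cc2[CH2:12][N:10]1[C:9](=[O:8])[c:7]1cc(C)c(o1)C`. A neural network potential named OrbMol v2 provided both energies and geometries. Both amide nitrogens sit inside a ring, and each has a carbonyl carbon and two ring methylene groups as its neighbours. In compound P, N4 belongs to a six-membered ring that shares its far carbon with a morpholine ring, and the morpholine nitrogen carries a urea ending in a phenyl ring with a trifluoromethoxy group. Its carbonyl carbon C6 holds a methylene, C3, and that methylene holds a pyridine ring at the carbon beside the ring nitrogen. In compound Q, N10 belongs to a seven-membered ring fused to a pyrazole. There the neighbours of N10 are unlike: C11 starts a chain of methylene groups, and C12 sits directly on a pyrazole carbon. The pyrazole also carries an amide of aniline, away from the moving part. Its carbonyl carbon C9 sits straight on C7 of a furan, beside the furan oxygen, with two methyl groups on the far side of that ring. At the moving part, then, the difference is this: a methylene spacer on the carbonyl in compound P, an aromatic ring on the carbonyl in compound Q. In each the step is a rotation about the bond from carbon to nitrogen in a tertiary amide. The points along each path are called the outset, the top and the finish. Counting starts at the starting minimum, in gas-phase electronic energy. The calculation yields a 19.7 kcal/mol barrier for compound P and a barrier of 14.5 kcal/mol for compound Q. Each barrier comes from one starting conformer only. Take compound P first. C2 and C5 of compound P trade places: C2 is on the side of O1 at the outset, C5 at the finish. The drawing makes C2 and C5 of compound P equivalent: the two ends differ only in how the rest is folded. At the outset C6-N4 of compound P is 1.36 Å, at the top 1.44 Å, at the finish 1.36 Å. C6-C3 of compound P turns as well on the way. The end of compound P lies 3.6 kcal/mol above the start. The potential was built to copy ωB97M-V in def2-TZVPD. Now compound Q, where the angles around the axis carry the account. At the outset C11 of compound Q stands on the side of O8, and at the finish C12 does. The torsion angle O8-C9-N10-C11 of compound Q goes from about 5° at the outset to 63° at the top and to about 165° at the finish. The dihedral angle O8-C9-N10-C12 of compound Q is about -155° at the outset, -65° at the top and about -10° at the finish. At the top C11 and C12 of compound Q straddle the carbonyl plane and lean toward O8. C9-N10 of compound Q moves from 1.37 Å through 1.44 Å at the top to 1.37 Å. The sum of the three bond angles at N10 of compound Q is 358° at the outset, about 335° at the top and 360° at the finish. C9-C7 of compound Q moves from 1.48 Å through 1.46 Å at the top to 1.48 Å. C9-O8 of compound Q goes from 1.22 Å at the outset to 1.21 Å at the top and to 1.22 Å at the finish. C7-C9 of compound Q turns as well on the way. The second minimum of compound Q sits 2.5 kcal/mol above the first. The way back goes over a return barrier of compound Q of 12.0 kcal/mol. A single saddle point was found in each molecule, and more may exist. Set the two side by side. From compound Q to compound P the barrier goes up by 5.2 kcal/mol. Compound P has its methylene spacer and its twin ring neighbours, compound Q its furan on the carbonyl and its unlike ring neighbours. These are different molecules, so a gap in barrier need not come from the axis alone.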